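`F[C:5]([CH:1]=[CH2:4])=[CH2:9].O=C1C=C(Cl)C(=O)[CH:7]=[CH:3]1`

Question: what does exchanging the fluoro group on C5 for a methyl group do to the barrier and the transition state of the ring-forming addition of the diene to the quinone `O=C1[CH:3]=[CH:7]C(=O)C(Cl)=C1`?

As drawn, the fluoro diene is `[CH2:4]=[CH:1][C:5](=[CH2:9])F` and the methyl diene is `[CH2:4]=[CH:1][C:5](=[CH2:9])C`. In both, the varied group sits on C5, which is bonded to C1 and to the methylene end C9. The quinone reacts through C3 and C7, each joined to a carbonyl carbon, and the chlorine stands on the other ring double bond, off the reacting atoms. Two bonds form, C4-C3 and C9-C7. C1-C5 rises to a double bond, C4-C1 drops to a single bond, C5-C9 drops to a single bond and C3-C7 drops to a single bond. The varied group therefore sits on an atom next to the bond-forming carbon C9. The exo path is the one treated for both members, with the reacting atoms forming a ring of six atoms.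

The forecaster reasoned that a methyl group on C5 would act as a mild donor and narrow the orbital gap between diene and quinone. The forecaster argued that a fluorine on C5 would withdraw electron density by induction and make the diene a poorer partner for the quinone. The forecaster concluded that the methyl member would have the lower barrier. It also guessed a size for the gap, and it reasoned that the effect would be transmitted rather than direct, the substituent standing off the reacting carbons.

Energies are given in electronic energy at ωB97M-V/def2-TZVP//B3LYP-D3(BJ)/def2-SVP in the gas phase, unless something else is named, and a barrier is counted from the separated molecules. The blind forecast that the methyl member would have the lower barrier holds: the barrier in electronic energy above the separated molecules at ωB97M-V/def2-TZVP//B3LYP-D3(BJ)/def2-SVP in the gas phase for the fluoro member, 17.2 kcal/mol, is higher than that for the methyl member, 15.8 kcal/mol. Between the two members, the barrier in electronic energy above the separated molecules at ωB97M-V/def2-TZVP//B3LYP-D3(BJ)/def2-SVP in the gas phase of the methyl member lies 1.4 kcal/mol below that of the fluoro member. The blind forecast of 2.0 kcal/mol for the gap by which the methyl member would lie below the other, both barriers taken in electronic energy above the separated molecules at ωB97M-V/def2-TZVP//B3LYP-D3(BJ)/def2-SVP in the gas phase, came out 0.6 kcal/mol too large, which counts as a hit.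

Now the transition states, bond by bond. Bond orders are Wiberg bond orders in the IAO basis, at B3LYP-D3(BJ)/def2-SVP. C9 stands next to C5, and the new bond at C9 is C9-C7, so that bond and its partner C4-C3 are the two to inspect. C4-C3 at the transition state of the fluoro member, 2.26 Å, and C9-C7, 2.24 Å, are about the same, and C9-C7 and C4-C3 are about equally far along at the transition state of the fluoro member. C4-C3 at the transition state of the methyl member, 2.26 Å, and C9-C7, 2.25 Å, are about the same, and at the transition state of the methyl member, C9-C7 and C4-C3 are about equally far along.

Setting the pair side by side, the two members are about the same in the C4-C3 distance, the C9-C7 distance, the mean share of their change in bond order that the two forming bonds have made and the synchronicity, all at the transition state. As for the position on the path, the transition state is early in both members.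

The step ends at the adducts `O=C1C=C(Cl)C(=O)[C@@H]2CC(F)=CC[C@H]12` and `CC1=CC[C@@H]2C(=O)C=C(Cl)C(=O)[C@@H]2C1`, with the group now on the new ring double bond. For these two end points, the reaction energy in electronic energy between the separate, relaxed molecules of the two sides at ωB97M-V/def2-TZVP//B3LYP-D3(BJ)/def2-SVP in the gas phase for the fluoro member, -44.9 kcal/mol, and that for the methyl member, -45.8 kcal/mol, are about the same.

Read at the geometry's own level, the barrier in electronic energy above the separated molecules at B3LYP-D3(BJ)/def2-SVP in the gas phase for the methyl member, 9.1 kcal/mol, is lower than that for the fluoro member, 10.8 kcal/mol.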